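`C[C:7]#[N+:6][O-:3].c1coc([CH:9]=[O:2])n1`

How far have C7-O2 and O3-C9 come by the time these two molecules reach their saddle point?

The step as drawn is `C[C:7]#[N+:6][O-:3].c1coc([CH:9]=[O:2])n1>>C[C:7]1=[N:6][O:3][C@@H:9](c2ncco2)[O:2]1`. As drawn, from left to right, this step is a 1,3-dipolar cycloaddition of a nitrile oxide to a carbonyl group. Partner A is `C[C:7]#[N+:6][O-:3]`, which bears O3, N6 and C7, and partner B is `[O:2]=[CH:9]c1ncco1`, which bears O2 and C9.

What has to change? Partner A is a short chain: a methyl group on C7, a triple bond from C7 to N6, and a single bond from N6 to O3, with a formal positive charge on N6 and a formal negative charge on O3. Partner B carries a carbonyl group, with C9 double-bonded to O2. C9 also holds one hydrogen and is attached to a five-membered ring containing oxygen and nitrogen, at the ring carbon between those two atoms. The drawn product has a new five-membered ring of C7, N6, O3, C9 and O2. Two bonds form, C7-O2 and O3-C9. O2-C9 drops to a single bond, and C7-N6 is drawn as a double bond in the product. The methyl group stays on C7, and the hydrogen and the ring stay on C9.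

Which filled orbital lies closer to the empty orbital of the other partner? The gap from the HOMO of partner B to the LUMO of partner A at B3LYP-D3(BJ)/def2-SVP, 8.3 eV, is larger than the gap from the HOMO of partner A to the LUMO of partner B at B3LYP-D3(BJ)/def2-SVP, 4.5 eV.

Where do the new bonds stand at the saddle point? The optimised structure has C7-O2 at 1.93 Å and O3-C9 at 2.14 Å at the transition state, with the reacting atoms in a ring of five. The path ends with C7-O2 at 1.36 Å at the product end of the path and O3-C9 at 1.43 Å.

How much bonding is there at that point? By bond order is meant the Wiberg bond order in the IAO basis, by charge the IAO charge, at B3LYP-D3(BJ)/def2-SVP. The saddle point carries a C7-O2 bond order of 0.33 at the transition state and an O3-C9 bond order of 0.29. C7-O2 has covered 32% of the way to its product bond order, and O3-C9 has covered 30% of the way to its product bond order. At the transition state, C7-O2 and O3-C9 are about equally far along.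

And the bonds already present in the partners? The same structure has a C7-N6 bond order of 2.13 at the transition state, an O2-C9 bond order of 1.53 and an N6-O3 bond order of 1.30.

Has the charge shifted on the two carbons? C7 starts with a charge of 0.02 e on C7 at the reactant end of the path and arrives at a charge of 0.20 e on C7 at the transition state. C9 starts with a charge of 0.24 e on C9 at the reactant end of the path and arrives at a charge of 0.19 e on C9 at the transition state.

Where does this point lie between reactants and product? The saddle point is early, and the path has a single stage.

How high is the climb? The level is ωB97M-V/def2-TZVP//B3LYP-D3(BJ)/def2-SVP in the gas phase and the energies are given in electronic energy, unless something else is named; a barrier is counted from the separated molecules. The calculation finds a barrier of 10.0 kcal/mol in electronic energy above the separated molecules at ωB97M-V/def2-TZVP//B3LYP-D3(BJ)/def2-SVP in the gas phase.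

And once a continuum surrounds the molecules? Going from the gas phase to the SMD (solvation model based on density) continuum model of acetonitrile at B3LYP-D3(BJ)/def2-SVP, in electronic energy, raises the barrier, counted from the separated molecules, by 2.4 kcal/mol.

Where does the step end? For the two sides of the drawn reaction, the computed result is a reaction energy in electronic energy between the separate, relaxed molecules of the two sides at ωB97M-V/def2-TZVP//B3LYP-D3(BJ)/def2-SVP in the gas phase that comes to -39.6 kcal/mol.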